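Start at the reactant end of the path, with every bond still as drawn in the open chain: `C[C:5]#[N+:9][N-:2]/[C:6](C)=[N:3]/C(F)(F)F>>C[c:5]1[n:9][n:2][c:6](C)[n:3]1C(F)(F)F`. As drawn, from left to right, this step is a ring closure of an N-imidoyl nitrile imine to a 4H-1,2,4-triazole.

Reading the left side atom by atom, for my own later use. C5 carries a methyl group and has a triple bond to N9. N9 carries the formal positive charge and has a single bond to N2. N2 carries the formal negative charge and has a single bond to C6. C6 carries the second methyl group and has a double bond to N3. N3 carries the trifluoromethyl group, and that is the end of the chain. So the five atoms to track run C5, N9, N2, C6, N3 in that order; the two nitrogens N9 and N2 bear no group at all, and the other three bear one group each.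

Now the right side. The same five atoms make up a five-membered ring, and the formal charges are gone. Every group stays on the atom that carried it on the left: methyl on C5, methyl on C6, trifluoromethyl on N3. The two sides are isomers.

What has to change between them? One bond forms, and it is the one that shuts the chain: C5-N3 closes the ring, joining the two ends of the row. Nothing is drawn as breaking. The other changes are shifts of bond order along the row, read from one way of drawing the ring with alternating double bonds. C5-N9 goes from a triple bond to a double bond. N2-C6 rises to a double bond. C6-N3 drops to a single bond. The link between the two middle nitrogens is drawn single on both sides.

Around the new bond, then: C5 brings its methyl group and N3 brings its trifluoromethyl group, so each end of C5-N3 carries a substituent. The three fluorines are on the carbon attached directly to N3. In the product N3 is bonded to both C5 and C6, which puts the trifluoromethyl group on the ring nitrogen between the two methyl-bearing carbons.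

How far a bond has come means the share that it has made of its change in Wiberg bond order between the path's two ends; energies are electronic, at B3LYP-D3(BJ)/def2-SVP, in the gas phase, counted from the minimum at the reactant end of the path. 4.9 kcal/mol up to the saddle point, -42.7 kcal/mol from end to end of the path. The saddle point has C5-N3 at 2.43 Å (bond order 0.16). The 39 steps of its class, computed alike, have a median of 11% for how far the forming bond has come at the saddle point, and eight of ten lie between 10% and 12%; here it is 10%: this step lies at the lower edge of that span, within a point of its end. Of these steps the half with a reaction energy of -50.8 kcal/mol or under has its saddle points at a median of 11%, the other half at 11%: within a point of each other: in this class the two halves do not part; this step is of the less downhill half. Its class beside two others computed alike, in the order of their median reaction energies; each gives that median and the median of how far the bonds have come at the saddle points: this step's own class, 39 steps: -50.8 kcal/mol, 11%; 72 steps of the kind a 1,3-dipolar cycloaddition of a nitrone to an imine: -11.8 kcal/mol, 44%; 389 steps of the kind a cheletropic loss of carbon monoxide from a cyclic ketone to a diene: +28.9 kcal/mol, 58%. A next step of this step's class has one point to allow for around the class's median: eight of ten or more of its steps keep within that.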